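In the nitrile sulfide `FC(F)(F)[C:7]#[N+:2][S-:6]`, C7 carries a trifluoromethyl group and is drawn with a triple bond to N2. N2 bears a formal positive charge and is joined to S6, the terminal atom, which bears a formal negative charge. The partner `CO[C:8]1=[CH:3]CCCC1=O` is a six-membered ring holding a ketone and one carbon-carbon double bond. C8, one end of that double bond, bears a methoxy group and stands next to the ketone carbon. C3, the other end, bears one hydrogen and is joined to a ring methylene. The three-atom chain thus ends in C7 and S6, and the double bond offers C3 and C8. The reaction as drawn pairs these ends: `FC(F)(F)[C:7]#[N+:2][S-:6].CO[C:8]1=[CH:3]CCCC1=O>>CO[C@:8]12C(=O)CCC[C@H:3]1[C:7](C(F)(F)F)=[N:2][S:6]2`.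

Reading the two sides against each other, C7 is bonded to C3 in the product and S6 to C8, so C7-C3 and S6-C8 are the two new bonds. N2 keeps its two neighbours, C7 and S6, and C7-N2 is a double bond as drawn in the product. C3-C8 drops to a single bond. The product holds a new five-membered ring made of one sulfur, one nitrogen and three carbons, fused to the original six-membered ring through a shared carbon-carbon bond. C8 now has four neighbours: the methoxy oxygen, S6, the ketone carbon and C3. C3 has its hydrogen, the ring methylene, C7 and C8, and both atoms are drawn as stereocentres. The ketone, the methoxy group and the trifluoromethyl group take part in no bond change. One saddle point separates the complex of the two partners from this product, and the next question is the height of that barrier.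

No structure was relaxed in a solvent: each number there rests on single points at the gas-phase geometries and is set against the gas phase; energies are electronic, at B3LYP-D3(BJ)/def2-SVP, the barrier counted from the complex of the two partners; 0.5 kcal/mol or less counts as about the same. The calculation gives this step a barrier of 2.1 kcal/mol in the gas phase. With the conductor-like model, acetonitrile raises the barrier by 0.9 kcal/mol; toluene raises it by 0.5 kcal/mol: the second counts as about the same as in the gas phase. With SMD, acetonitrile raises the barrier by 1.1 kcal/mol; toluene raises it by 0.8 kcal/mol. Which of the two continuum models is used, the conductor-like one or SMD, moves the barrier by no more than 0.5 kcal/mol for either solvent. Charges are IAO charges. The labelled atoms are C7, N2 and S6 of the nitrile sulfide and C3 and C8 of the ring alkene: C7-C3 and S6-C8 form, C7-N2 passes from triple to double as drawn, and C3-C8 drops to a single bond. The labelled atoms bear about as much charge, whatever its sign, at the transition state as at the reactant end of the path. Of every 100 steps computed alike whose labelled atoms bear about as much charge, signs aside, at the transition state, acetonitrile in the conductor-like model lowers the barrier in 51, leaves it about the same in 33 and raises it in 16: this step is one of the 16 with the higher barrier; in SMD acetonitrile raises this step's barrier.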